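A: Here is the step: `CCCCCC/C=C/C[C:2](CCl)=[O:1].[FeH2:8]<-1<-2(<-[C-]#[O+])<-[P](C(C)C)(C(C)C)CC[NH:6]2CC[P:5]1(C(C)C)C(C)C>>CCCCCC/C=C/C[C@@H:2](CCl)[O-:1].[FeH+:8]<-1<-2(<-[P](C(C)C)(CC[NH:6]2CC[P:5]1(C(C)C)C(C)C)C(C)C)<-[C-]#[O+]`. As the drawing has it, C2-H8a forms while Fe8-H8a breaks.

B: The step is a hydride transfer from iron to a carbonyl carbon, which gives an ion pair. Take the ketone first: O1 sits on C2, which also carries a chloromethyl group and an alkenyl chain. On the other partner, Fe8 carries the hydrogens H8a and H8b, and N6 carries H6. At the start Fe8 carries carbon monoxide and an amine pincer with two diisopropylphosphino arms.

A: The coordinates and energies were taken from the neural network potential OrbMol v2. At the start the two molecules lie together as a single complex.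

B: The forecaster was given the structures, the type of step, the method and a remark on the start, but no number. The forecaster began at the iron, where H8a and H8b each weakened the other and left H8a strongly hydridic. It judged that carbon monoxide drew some density away, yet the phosphorus arms and the amine kept the iron rich in electrons. It reasoned that the chloromethyl group activated C2 and later helped to carry the charge gathering on O1, while H6 offered O1 a firm tie, with no ligand lost. It expected the main penalty to come from charge separation in the gas phase, as a neutral pair became a cation and an anion. It judged that penalty strongly offset by the ions staying in contact, with O1 tied to H6 and lying by the cationic iron. Hence it settled on a low barrier and a balance just downhill of thermoneutral. It placed the saddle point moderately early, with Fe8-H8a stretched only a little and C2-H8a still long, well short of full bonding.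

A: What did the calculation find?

B: OrbMol v2 aims to copy ωB97M-V/def2-TZVPD; a small network taught at this level on similar steps corrected the electronic energies. The complex was taken as a singlet throughout. The scale is gas-phase electronic energy, from the first minimum. The profile passes through a saddle point 5.2 kcal/mol above the start. The start is one located arrangement of the partners, in one conformer, which need not be the lowest. The second minimum sits 1.9 kcal/mol above the first, and the end minimum sits behind a return barrier of 3.3 kcal/mol. Zero-point energy is missing from the electronic energies, and a hydrogen moves in this step.

A: Where is the moving hydrogen along the way?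

B: At the top C2-H8a is 1.64 Å, and at the top Fe8-H8a measures 1.66 Å. At the top O1···H6 stands at 1.90 Å, and N6-H6 is 1.03 Å at the top. O1-C2 is 1.24 Å at the top.

A: And the metal's other partners?

B: At the top Fe8-H8b measures 1.54 Å, and at the top Fe8-N6 stands at 2.07 Å. Fe8-P5 is 2.22 Å at the top.

A: What remains once the hydrogen has crossed?

B: At the end H8a still bridges to Fe8, although the drawing gives no bond. At the end H6 is still on N6 and holds O1, and the two ions lie together as a pair. No bond lengths are given for the start and the end, as too few were checked. The earlier and later steps of the cycle were left out.

A: How did the forecast fare on the energies?

B: For the barrier the forecast came to 9.0 kcal/mol, 3.8 kcal/mol too high. On end minus start the forecaster gave -2.0 kcal/mol, which is 3.9 kcal/mol too low.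

A: And on the moving hydrogen?

B: The forecast of 1.70 Å for C2-H8a at the transition state proved 0.06 Å too long. For Fe8-H8a at the saddle point the guess, 1.66 Å, equals what was computed.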